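`Fc1ccccc1[C:3]#[N+:4][S-:6].c1csc([C:2]#[CH:7])c1`

Two bonds have to be made, C3-C7 and S6-C2, and nothing has to be broken outright: C3-N4 and C7-C2 are triple bonds as drawn, and each of them turns into a ring bond of the product. The whole change, with the reacting atoms labelled, is `Fc1ccccc1[C:3]#[N+:4][S-:6].c1csc([C:2]#[CH:7])c1>>Fc1ccccc1-[c:3]1[n:4][s:6][c:2](-c2cccs2)[cH:7]1`.

One starting material is `Fc1ccccc1[C:3]#[N+:4][S-:6]`. Its reacting end is a chain of three atoms: C3 is triple-bonded to N4, and N4 is singly bonded to S6. N4 carries the formal plus charge and S6 the formal minus charge. C3 bears a benzene ring, and that ring has a fluorine on the carbon adjacent to the one bonded to C3.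

The other starting material is `c1csc([C:2]#[CH:7])c1`, a thiophene with an ethynyl group. C2 is the inner carbon of that group and is bonded to the thiophene at the ring carbon next to the ring sulfur. C7 is the end carbon and carries a hydrogen.

The product is `Fc1ccccc1-[c:3]1[cH:7][c:2](-c2cccs2)[s:6][n:4]1`, an isothiazole: a five-membered ring of three carbons, one nitrogen and one sulfur. Going round that ring, the atoms run C3, N4, S6, C2, C7 and back to C3. N4 and S6 remain bonded to each other, and the product carries neither formal charge. The fluorophenyl group stays on C3, which lies between N4 and C7. The thiophene stays on C2, which lies between S6 and C7. C7 keeps its hydrogen. Both outer rings come through as they were drawn, the fluorine included.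

As drawn, this reaction is a 1,3-dipolar cycloaddition of a nitrile sulfide to an alkyne; a card of that class is counted over 41 such reactions that we have computed ourselves, each with a path that joins its two ends; all of them are computed here along the path that bonds the substituted carbon of the alkyne to the sulfur end of the dipole, and pair a nitrile sulfide with a terminal alkyne; this reaction, of which the same holds, is not among them. At ωB97M-V/def2-TZVP//B3LYP-D3(BJ)/def2-SVP in the gas phase, all energies are electronic; a barrier counts from the separated molecules. The card's barriers have a median of 8.4 kcal/mol, which is the card's estimate for this reaction; eight of ten lie between 5.6 kcal/mol and 11.5 kcal/mol. How far such an estimate carries, the members show: left out in turn and given the median of the others, they are missed by 1.9 kcal/mol on the mean; for 44% of them the estimate lies within two kcal/mol. Computed for this reaction itself, the barrier is 11.6 kcal/mol. This barrier lies at the upper edge of the span in which eight of ten of the card's barriers lie. The estimate missed by 3.2 kcal/mol, too low; that is larger than the card's mean error of 1.9 kcal/mol. At the saddle point, C3-C7: between 2.16 Å and 2.36 Å in eight of ten of the card's reactions, 2.24 Å in their median, which is the estimate, 2.25 Å in the calculation, 0.01 Å apart; S6-C2: between 2.71 Å and 3.32 Å in eight of ten of the card's reactions, 2.85 Å in their median, which is the estimate, 2.87 Å in the calculation, 0.02 Å apart. Which of the two forming bonds is the longer, the estimate has right: S6-C2. As judged by how far its bonds have changed, the saddle point is early.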